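On the ketene `CC(=O)OC[C:9](COC(C)=O)=[C:8]=O`, C9 carries two acetoxymethyl groups and is doubly bonded to C8, the carbon that also holds the ketene oxygen. On the alkyne `FC(F)(F)[C:5]#[CH:1]`, C5 bears a trifluoromethyl group and C1 bears a hydrogen. The reaction as drawn is `CC(=O)OC[C:9](COC(C)=O)=[C:8]=O.FC(F)(F)[C:5]#[CH:1]>>CC(=O)OC[C:9]1(COC(C)=O)[C:8](=O)[C:5](C(F)(F)F)=[CH:1]1`. The step drawn here, read from left to right, is a [2+2] cycloaddition of a ketene with an alkyne to a cyclobutenone. Two bonds form, C9-C1 and C8-C5. In the product, C9, C8, C5 and C1 make up a four-membered ring, with the carbonyl group at C8, both acetoxymethyl groups on C9 and the trifluoromethyl group on C5. C9-C8 drops to a single bond, and C5-C1, triple in the alkyne, is the double bond of the ring.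

The saddle point of this step and the minima on both sides were optimised at B3LYP-D3(BJ)/def2-SVP. Every other level named below is a single-point energy on those geometries. How high is the barrier, what is the reaction energy, and how far do these two numbers differ from level to level? Here the level is B3LYP-D3(BJ)/def2-SVP in the gas phase, energies are told in electronic energy and a barrier is measured from the separated molecules, save where something else is named. At the saddle point so located, the step meets a 22.2 kcal/mol barrier at B3LYP-D3(BJ)/def2-SVP in the gas phase, in electronic energy, above the separated molecules. Its balance between the two sides is a reaction energy of -49.1 kcal/mol at B3LYP-D3(BJ)/def2-SVP in the gas phase, in electronic energy, between the separate, relaxed molecules of the two sides.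

The next level takes another functional and keeps the same basis set. What does the change of functional give for this saddle point? The step now meets a 27.4 kcal/mol barrier at ωB97X-D/def2-SVP//B3LYP-D3(BJ)/def2-SVP in the gas phase, in electronic energy, above the separated molecules. Its balance between the two sides comes out as a reaction energy of -55.1 kcal/mol at ωB97X-D/def2-SVP//B3LYP-D3(BJ)/def2-SVP in the gas phase, in electronic energy, between the separate, relaxed molecules of the two sides. In electronic energy in the gas phase, the change from B3LYP-D3(BJ)/def2-SVP to ωB97X-D/def2-SVP//B3LYP-D3(BJ)/def2-SVP raises the barrier, counted from the separated molecules, by 5.2 kcal/mol.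

The last level keeps that second functional and changes the basis set. What do the same structures give now? The step meets a 32.8 kcal/mol barrier at ωB97X-D/def2-TZVP//B3LYP-D3(BJ)/def2-SVP in the gas phase, in electronic energy, above the separated molecules. For the two sides the calculation gives a reaction energy of -46.7 kcal/mol at ωB97X-D/def2-TZVP//B3LYP-D3(BJ)/def2-SVP in the gas phase, in electronic energy, between the separate, relaxed molecules of the two sides. In electronic energy in the gas phase, the change from B3LYP-D3(BJ)/def2-SVP to ωB97X-D/def2-TZVP//B3LYP-D3(BJ)/def2-SVP raises the barrier, counted from the separated molecules, by 10.6 kcal/mol.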